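Which groups sit on or next to the reacting atoms of `C[C:6]1=[CH:7][CH2:11][C:2](c2ccoc2)=[CH:8][CH2:9]1>>C[c:6]1[cH:7][cH:11][c:2](-c2ccoc2)[cH:8][cH:9]1.[H][H]`?

As drawn, from left to right, this step is a loss of dihydrogen from a cyclohexa-1,4-diene to an arene.

The carbons that lose hydrogen are C11 and C9, two ring methylene carbons, each with two hydrogens as drawn. C11 is bonded to C7, which carries one hydrogen, and to C2, which carries a furan ring. That ring is joined through a carbon with no bond to the furan oxygen. C9 is bonded to C8, which carries one hydrogen, and to C6, which carries a methyl group. C2 and C6 are para to each other.

Which bonds to hydrogen change? H11-C11 breaks and C9-H9 breaks, and C11 and C9 each end with one hydrogen. The new bond H11-H9 forms and gives dihydrogen.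

What becomes of the ring bonds? In the reactant, C7-C6 and C8-C2 are the double bonds, and C11-C7, C11-C2, C6-C9 and C9-C8 are single. These four single bonds gain double-bond character in `Cc1ccc(-c2ccoc2)cc1`, whose ring bonds are all drawn alike as arene bonds.

As its zero a barrier has the reactant at its lowest located minimum; barriers are told in electronic energy, at B3LYP-D3(BJ)/def2-SVP; nothing was optimised in a solvent model: the gas-phase geometries are kept, and the energy in such a model is computed on them as they are.

This step has a barrier of 47.4 kcal/mol in the gas phase and one of 47.1 kcal/mol in a conductor-like polarizable continuum model of toluene: a change of -0.3 kcal/mol.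

Across the 117 steps counted in this class, this change of medium moves the barrier by -0.2 kcal/mol in the median; -0.3 kcal/mol to -0.1 kcal/mol covers eight of ten steps; this step is one of the counted; it lies at the lower edge of that span.

If a further step of this class is in question, the barrier in the gas phase less 0.2 kcal/mol serves as the estimate of the one in the conductor-like model of toluene; the margin that goes with the estimate is 0.1 kcal/mol, the farthest that the span runs from its median; the margin is as wide as the shift scatters in the class and says nothing of a model's accuracy.

Carried out on this step, the rule gives 47.4 kcal/mol less 0.2 kcal/mol, that is 47.2 kcal/mol; computed in the conductor-like model of toluene, the barrier is 47.1 kcal/mol; the two lie 0.1 kcal/mol apart, inside the margin; had nothing been taken off, 0.3 kcal/mol would lie between the two.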